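The bonds to be made and broken in this step are read from the labels of `c1ccc([C:8]#[N+:5][CH2-:9])cc1.COCC[C:7]#[CH:2]>>COCC[C:7]1=[CH:2][C:8](c2ccccc2)=[N:5][CH2:9]1`. As drawn, from left to right, this step is a 1,3-dipolar cycloaddition of a nitrile ylide to an alkyne. Two bonds form, C8-C2 and C9-C7, and each joins an atom of one reactant to an atom of the other. The drawing marks no bond as broken outright; what disappears is multiple bonding between atoms that stay joined. On the left stands the nitrile ylide, a chain of three heavy atoms. C8 carries a phenyl ring and is triply bonded to N5, which bears the formal positive charge, and N5 is singly bonded to C9, a methylene end with the formal negative charge. Beside it stands a terminal alkyne: C2 carries one hydrogen, and C7 carries a methoxyethyl chain that ends in a methyl ether. The product on the right is a neutral five-membered ring with one nitrogen atom. C8-C2 links the phenyl-bearing end of the ylide to the alkyne carbon with the hydrogen, and C9-C7 links the methylene end to the alkyne carbon with the chain. The ring runs C7, C2, C8, N5, C9 and closes back onto C7. C2-C7, drawn triple in the alkyne, is drawn double in the ring. C8 and N5 are joined by a double bond in the product, and N5 carries no formal charge there. The comparison is of electronic energies in the gas phase; reaction energies are differences between the separate, relaxed molecules of the two sides; one set of geometries, optimised at B3LYP-D3(BJ)/def2-SVP, serves both levels. This step's reaction energy is -91.6 kcal/mol at M06-2X/def2-TZVP and -96.6 kcal/mol at ωB97M-V/def2-TZVP; that is a shift of -5.0 kcal/mol. In this class, with 296 steps counted, the shift has a median of -4.8 kcal/mol, eight of ten from -5.7 kcal/mol to -4.2 kcal/mol; this step is among those counted and lies inside that span. With a further step of this class in hand, take 4.8 kcal/mol off its reaction energy at M06-2X/def2-TZVP to estimate the one at ωB97M-V/def2-TZVP, usually to within 0.9 kcal/mol (how far that span reaches from its median); such a margin covers the move from one level to the other and says nothing of the error left at the second. For this step the rule yields -91.6 kcal/mol less 4.8 kcal/mol, that is -96.4 kcal/mol; at ωB97M-V/def2-TZVP the calculation gives -96.6 kcal/mol, a gap of 0.2 kcal/mol, inside the margin.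

How often such an estimate holds was counted on some computed cases of the class; for further cases it may hold less often.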